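At the reactant end of the path stand two molecules, and the step as drawn reads `CC[N+:7](=[CH2:4])[O-:3].C[C:6]#[C:2]C1OCCO1>>CC[N:7]1[CH2:4][C:6](C)=[C:2](C2OCCO2)[O:3]1`. As drawn, from left to right, this step is a 1,3-dipolar cycloaddition of a nitrone to an alkyne. The nitrone carries an ethyl group on N7, which bears a formal positive charge. N7 is joined to the methylene carbon C4 by a double bond and to O3 by a single bond, and O3 bears a formal negative charge. The alkyne has a triple bond between C6 and C2. A methyl group stands on C6, and C2 carries a saturated ring of five atoms with two oxygens, attached through the carbon that lies between those oxygens. That ring appears unchanged on the right-hand side of the drawing. Two bonds form: C4-C6 joins the methylene end of the nitrone to the alkyne carbon with the methyl group, and O3-C2 joins the oxygen to the alkyne carbon that holds the ring. C4-N7 drops to a single bond. C6-C2 is drawn as a double bond on the product side. The drawn product therefore contains a new ring of five atoms, running through N7, C4, C6, C2 and O3, with the ethyl group on N7.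

The drawings show which atoms become joined; the place and the height of the transition state remain open. Throughout, unless something else is named, an energy here is an electronic energy at B3LYP-D3(BJ)/def2-SVP in the gas phase and a barrier is counted from the complex of the two partners. Likewise, bond orders are Wiberg bond orders in the IAO basis. Attention goes to C4 and C6, and to O3 and C2. 2% of the way along the stretch of the path in which the bonds change, the electronic energy at B3LYP-D3(BJ)/def2-SVP in the gas phase lies 6.6 kcal/mol above the complex of the two partners; C4-C6 measures 2.72 Å (bond order 0.05), O3-C2 measures 2.47 Å (0.06).

Where does the transition state lie? The transition state comes at 42% of the stretch of the path in which the bonds change. The path has a single stage. How high is the climb to the transition state? The calculation gives a barrier of 15.1 kcal/mol in electronic energy above the complex of the two partners at B3LYP-D3(BJ)/def2-SVP in the gas phase. Beside it stands a barrier of 18.4 kcal/mol in electronic energy above the complex of the two partners at ωB97M-V/def2-TZVP//B3LYP-D3(BJ)/def2-SVP in the gas phase. How far have the two forming bonds come at the transition state? The two forming bonds have made 32% of their change in bond order at the transition state, on average: by that measure (under 40% early, over 60% late) it is early; where it lies on the way, in per cent of the stretch, is another measure. The same four atoms, C4, C6, O3 and C2, come next: 42% of the way along the stretch of the path in which the bonds change, the electronic energy at B3LYP-D3(BJ)/def2-SVP in the gas phase lies 15.1 kcal/mol above the complex of the two partners; C4-C6 measures 2.18 Å (bond order 0.35), O3-C2 measures 2.11 Å (0.31).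

From the point at 42% of that stretch the energy has 57.6 kcal/mol yet to fall to the minimum at the product end of the path. The step as drawn carries a reaction energy that comes to -42.5 kcal/mol in electronic energy between the minima at the two ends of the path at B3LYP-D3(BJ)/def2-SVP in the gas phase.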